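On the left of `CC1(C)OCCn2c1nc(C(=O)NCc1ccc(F)cc1)[c:8]([O-:2])c2=O.C[CH2:4][Br:3]>>CC1(C)OCCn2c1nc(C(=O)NCc1ccc(F)cc1)[c:8]([O:2][CH2:4]C)c2=O.[Br-:3]`, O2 carries the formal negative charge and is bonded to the ring carbon C8. Both ring neighbours of C8 bear a group with a carbonyl: one neighbour is itself a ring carbonyl carbon, and the other carries the amide group, whose nitrogen holds a fluorinated benzyl group. The other reactant is much plainer. C4 is a methylene carbon with a methyl group, two hydrogens and Br3 as its neighbours.

Which bonds have to change? The product has O2 bonded to C4, and bromide stands as a separate ion. O2-C4 forms and C4-Br3 breaks. The negative charge, drawn on O2 on the left, is drawn on bromide on the right.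

As drawn, the step is a substitution of halide by an aryloxide.

How much does the carbon-bromine bond have to stretch, and how close must the oxygen come? In the bromoethane the computed structure has a C4-Br3 separation of 1.98 Å at the reactant end of the path. The saddle point shows lengths of 2.02 Å for O2-C4 and 2.50 Å for C4-Br3 in the transition state. The product has O2-C4 of length 1.44 Å at the product end.

What angle do the three atoms make around C4 in that structure? The transition state has an angle O2-C4-Br3 of 167° in the transition state.

How much of each bond is present at this geometry? In what follows, GFN2-xTB provided the Wiberg bond orders and the charges. The transition state shows a bond order of 0.30 for O2-C4 at the saddle and a bond order of 0.50 for C4-Br3.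

What about the bond that ties the reacting oxygen to the ring? C8-O2 is drawn as a single bond on both sides of the reaction, and drawing alone leaves its state open. The computation gives a bond order of 1.41 for C8-O2.

Which partner gives electrons to the other? The substrate has given up charge at the saddle point, and the bromoethane has taken up charge at the saddle point.

Two questions remain: how high does the barrier lie, and where does the step come out? The energies and structures were produced by OrbMol v2, a neural network potential. From here on, the scale is gas-phase free energy (298 K and 1 atm, low modes treated after Grimme), from the isolated molecules, if nothing else is said. The step faces a barrier that comes to 19.1 kcal/mol. It closes with a -1.7 kcal/mol reaction energy between the separated, relaxed molecules of the two sides. A single initial conformer lies behind the barrier. The potential stands in for ωB97M-V in def2-TZVPD.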